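The bonds to be made and broken are read from `[H]/N=[C:5](\[C:8](C)=[N:7]\[H])[CH:6](N)[CH3:1]>>N[CH:6]=[CH2:1].C[C:8]([NH2:7])=[C:5]=N`: N7-H1 forms, and C1-H1 and C6-C5 break. A class means here the same pattern of bonds that form, break or change their order, between the same elements; its members are steps of two public data sets, computed anew.

The reactant `[H]/N=[C:5](\[C:8](C)=[N:7]\[H])[CH:6]([CH3:1])N` is one open-chain molecule, with no ring and no formal charge as drawn. Its carbon backbone runs C1, C6, C5, C8. C1 is a methyl carbon, and H1 is one of its three hydrogens. C6 is a saturated carbon that bears an amino group, one hydrogen and that methyl group. C5 is an imine carbon joined to C6 and C8, and its nitrogen is unlabelled and carries one hydrogen. C8 is a second imine carbon, with N7 as its nitrogen, one hydrogen on N7, and a methyl group as its remaining substituent. The two imine groups therefore stand on neighbouring carbons, and H1 and N7 are the two ends of the chain H1, C1, C6, C5, C8, N7. At the saddle point these six reacting atoms form a ring.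

One molecule gives two. H1 passes from C1 to N7, C6-C1 rises to a double bond, C5-C8 rises to a double bond, and C8-N7 drops to a single bond. The fragment with C6 and C1 is the enamine `[CH2:1]=[CH:6]N`, in which C1 is now a methylene end. The other fragment is the ketenimine `C[C:8]([NH2:7])=[C:5]=N`, in which C5 bears two double bonds, one to C8 and one to its unlabelled nitrogen, and N7 is now an amino group on C8. The amino group on C6 and the methyl group on C8 stay in place through the step.

Gas phase, electronic energies, barriers from the minimum at the reactant end of the path; the geometries come from B3LYP-D3(BJ)/def2-SVP. From B3LYP/def2-SVP to B3LYP-D3(BJ)/def2-SVP this step's barrier goes from 60.0 kcal/mol to 59.5 kcal/mol: by -0.5 kcal/mol. The class's own record, 41 steps computed alike: a median move of -0.8 kcal/mol, eight of ten from -1.3 kcal/mol to -0.3 kcal/mol: this step lies inside that span. In eight of ten or more of these steps the class's median, added to the barrier at B3LYP/def2-SVP, gave the barrier at B3LYP-D3(BJ)/def2-SVP to within 0.5 kcal/mol: on a next step of the class computed alike allow for that much. On this step itself 60.0 kcal/mol with the median added gives 59.2 kcal/mol, 0.3 kcal/mol from the 59.5 kcal/mol at B3LYP-D3(BJ)/def2-SVP: within that allowance; with nothing added the two barriers lie 0.5 kcal/mol apart; this step is one of the 41 steps counted. This step's barrier is better taken from ωB97M-V/def2-TZVP, which on the same geometries gives 67.4 kcal/mol.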